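Trust nothing that cannot be pointed to, and point at the drawing to begin with. The reaction as drawn is `[N-:9]=[N+:2]=[O:6].CC(C)O[C:4]1=[CH:8]CCC1>>CC(C)O[C@:4]12CCC[C@H:8]1[O:6][N:2]=[N:9]2`. Two molecules stand on the left. One is a chain of three atoms: N2 in the middle with a formal positive charge, N9 at one terminus with a formal negative charge, O6 at the other terminus. N2 is joined to each of them by a double bond as drawn. The other molecule is a ring of five carbons with one double bond, C4 to C8.

Look at what sits on those two carbons. C4 carries the isopropyl ether oxygen and no hydrogen, and its ring neighbours are C8 and a methylene group. C8 carries one hydrogen, and its ring neighbours are C4 and another methylene group. The two alkene carbons are therefore unlike: one bears oxygen, the other bears hydrogen. Three methylene groups complete the ring.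

The right side of the drawing says where the atoms go. O6 is bonded to C8 there, and N9 to C4: O6-C8 forms and N9-C4 forms, so two bonds form. C8-C4 drops to a single bond, and O6-N2 drops to a single bond. The molecule on the right has two five-membered rings that share one edge. The oxygen of the chain has gone to the carbon with the hydrogen, the nitrogen terminus to the carbon with the ether oxygen.

As drawn, from left to right, this step is a 1,3-dipolar cycloaddition of nitrous oxide to an alkene.

For heights and distances the calculation must speak. Throughout, energies are given in electronic energy at B3LYP-D3(BJ)/def2-SVP in the gas phase and a barrier is counted from the complex of the two partners, unless something else is named. Further, by bond order is meant the Wiberg bond order in the IAO basis, by charge the IAO charge. The path runs in one stage.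

How far apart are O6 and C8, and N9 and C4, at a point on the climb? At 26% of the stretch of the path in which the bonds change, the electronic energy at B3LYP-D3(BJ)/def2-SVP in the gas phase is 27.5 kcal/mol above the complex of the two partners, with O6-C8 at 2.22 Å (bond order 0.19), N9-C4 at 2.23 Å (0.21).

Where does the transition state lie? 42% of the stretch of the path in which the bonds change lies before the transition state. Measured another way, judged by how far the bond changes have come at the transition state, 39% on average (under 40% early, over 60% late), the transition state is early; the per cent of the stretch says where it lies on the way, which is another measure.

And how high is it? The calculation finds a barrier of 30.1 kcal/mol above the complex of the two partners, in electronic energy at B3LYP-D3(BJ)/def2-SVP in the gas phase. Beside it stands a barrier of 34.6 kcal/mol above the complex of the two partners, in electronic energy at ωB97M-V/def2-TZVP//B3LYP-D3(BJ)/def2-SVP in the gas phase.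

Past the saddle point, what do O6-C8 and N9-C4 show? At 74% of the stretch of the path in which the bonds change, the electronic energy at B3LYP-D3(BJ)/def2-SVP in the gas phase is 17.8 kcal/mol above the complex of the two partners, with O6-C8 at 1.76 Å (bond order 0.70), N9-C4 at 1.79 Å (0.70). The point at 74% of that stretch is not the path's end: its energy stands 22.2 kcal/mol above the minimum at the product end of the path. The step has a reaction energy that comes to -4.4 kcal/mol between the minima at the two ends of the path, in electronic energy at B3LYP-D3(BJ)/def2-SVP in the gas phase.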